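`[N-:3]=[N+:4]=[O:8].FC(F)(F)c1ccc([C:7]#[CH:2])cc1`

The ring in which the bonds change has five atoms: N3, N4 and O8 from one molecule, C2 and C7 from the other. The step as drawn is `[N-:3]=[N+:4]=[O:8].FC(F)(F)c1ccc([C:7]#[CH:2])cc1>>FC(F)(F)c1ccc(-[c:7]2[n:3][n:4][o:8][cH:2]2)cc1`.

The step drawn here, read from left to right, is a 1,3-dipolar cycloaddition of nitrous oxide to an alkyne.

What are the two molecules on the left? One is `[N-:3]=[N+:4]=[O:8]`, a chain of three atoms, N3, N4 and O8, written with a formal negative charge on N3 and a formal positive charge on N4. The other is `[CH:2]#[C:7]c1ccc(C(F)(F)F)cc1`, an alkyne with the triple bond C2-C7.

What stands on the right? There is one molecule, `FC(F)(F)c1ccc(-c2conn2)cc1`, with no formal charge on any atom. The chain and the alkyne carbons are now closed into a ring.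

Which bonds are new? Two bonds form: O8-C2 joins the oxygen to one alkyne carbon, and N3-C7 joins the terminal nitrogen to the other.

Which bonds are gone? None of the drawn bonds breaks. With the ring written in alternating single and double bonds, O8-N4 drops to a single bond, and C2-C7 drops from a triple to a double bond.

What sits at the two carbons? C7 carries a benzene ring with a trifluoromethyl group para to C7, and C2 carries a hydrogen.

In this class two molecules become one; the two reaction energies told here are taken between the separate, relaxed molecules of the two sides, as the product side's energy less the reactant side's; energies, geometries and harmonic frequencies alike come from B3LYP-D3(BJ)/def2-SVP, gas phase; 298.15 K, every species an ideal gas at 1 atm; the entropy term means minus the temperature times the entropy of the product side less that of the reactant side, so lost entropy shows as a plus.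

This step's reaction energy: -44.4 kcal/mol in electronic energy, -29.7 kcal/mol in free energy; the correction is +14.7 kcal/mol.

Two molecules end as one, so free motion has turned into vibration: the entropy term alone comes to +12.4 kcal/mol; the remaining +2.3 kcal/mol of the correction comes from zero-point energy and thermal enthalpy.

Class aside, over 30,148 computed steps in which two molecules become one, none larger than 28 non-hydrogen atoms, the median of the corrections is +18.1 kcal/mol and four in five fall between +16.0 kcal/mol and +19.8 kcal/mol; without a class to go by, the rule by the count of molecules gives the estimate: the electronic reaction energy plus 18.1 kcal/mol, with a margin of 2.1 kcal/mol. That count is mostly of cycloadditions, though, and a whole class of any kind can lie outside its margin, often at about 15 kcal/mol.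

In this one class 119 steps are counted: median correction +15.0 kcal/mol, four fifths of them between +14.5 kcal/mol and +16.3 kcal/mol; this step's own correction lies inside that range.

The class's own rule puts the reaction energy in free energy of a further step of the class at its electronic reaction energy plus 15.0 kcal/mol, margin 1.3 kcal/mol, and at least four in five of the counted corrections lie that near the median; it is the correction's spread that the margin measures: how accurate the reaction energy is at this level is another matter.

For this step the count of molecules alone leads to -26.3 kcal/mol, the calculation to -29.7 kcal/mol: a gap of 3.4 kcal/mol, outside the count's margin of 2.1 kcal/mol.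

The class's rule on this step: -44.4 kcal/mol plus 15.0 kcal/mol gives -29.4 kcal/mol, which lies 0.3 kcal/mol from the computed -29.7 kcal/mol, inside the class's margin of 1.3 kcal/mol; of the two the class's rule lands nearer.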